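The groups on the reacting atoms can be read straight off the drawing: `Br[C:5]([CH:8]=[CH2:2])=[CH2:7].C/[N:6]=[CH:1]/C1CCC1>>C[N:6]1[CH2:2][CH:8]=[C:5](Br)[CH2:7][C@@H:1]1C1CCC1`. Bromine sits on C5, an inner carbon of the diene, and C2 and C7 are its two methylene ends. On the other partner, C1 carries the cyclobutyl ring and N6 carries a methyl group. C7 bonds to C1 and C2 bonds to N6, so a ring of six atoms closes. C7-C5, C8-C2 and C1-N6 each drop to a single bond, and C5-C8 rises to a double bond.

The step drawn here, read from left to right, is a hetero-Diels-Alder reaction of a diene with a heterodienophile.

The forecaster reasoned that neither the methyl nor the alkyl ring would lower the empty orbital of the imine much and that the match with the diene would be poor. It expected no great help from the bromine on C5. The forecaster expected a barrier well above that of an activated dienophile. The forecaster reasoned that two pi bonds traded for two sigma bonds should release energy. The forecaster argued that the gain should fall short of the all-carbon case, because the carbon-nitrogen pi bond would be strong and the new carbon-nitrogen sigma bond would be weaker than a carbon-carbon one. It reasoned that the methyl on N6 beside the cyclobutyl group on C1 would trim the gain further.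

Now for the numbers: the level is ωB97M-V/def2-TZVP//B3LYP-D3(BJ)/def2-SVP in the gas phase, the energies are given in electronic energy and a barrier is counted from the separated molecules, unless something else is named. The path computed for this step runs through the endo saddle point, though the exo one is lower in energy. The calculation puts the saddle point at a 23.3 kcal/mol barrier at ωB97M-V/def2-TZVP//B3LYP-D3(BJ)/def2-SVP in the gas phase, in electronic energy, above the separated molecules. The blind forecast of 28.0 kcal/mol for the barrier in electronic energy above the separated molecules at ωB97M-V/def2-TZVP//B3LYP-D3(BJ)/def2-SVP in the gas phase came out 4.7 kcal/mol too high.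

A second count yields a 25.3 kcal/mol barrier at ωB97M-V/def2-TZVP//B3LYP-D3(BJ)/def2-SVP in the gas phase, in electronic energy, above the complex of the two partners. The two zeros can also be compared with the method used for the geometries. Counted from the complex of the two partners the barrier in electronic energy at B3LYP-D3(BJ)/def2-SVP in the gas phase is 2.7 kcal/mol higher than counted from the separated molecules. Keep basis-set superposition in mind: with a double-zeta basis, partners that sit close use each other's basis functions, so the complex and the saddle point both come out a few kcal/mol too low relative to the separated molecules.

Now keep the structures and change the method. One set of structures, the saddle point and the minima on both sides as optimised at B3LYP-D3(BJ)/def2-SVP, gives a barrier in electronic energy above the separated molecules in the gas phase of 17.3 kcal/mol at B3LYP-D3(BJ)/def2-SVP, 21.3 kcal/mol at B3LYP-D3(BJ)/def2-TZVP, 19.5 kcal/mol at M06-2X/6-31G(d), 24.0 kcal/mol at ωB97X-D/def2-TZVP and 23.3 kcal/mol at ωB97M-V/def2-TZVP. Taking the method of the geometry as the base, from B3LYP-D3(BJ)/def2-SVP to B3LYP-D3(BJ)/def2-TZVP//B3LYP-D3(BJ)/def2-SVP the barrier, counted from the separated molecules, rises by 4.0 kcal/mol; both barriers are in electronic energy in the gas phase. The next comparison has the same base: from B3LYP-D3(BJ)/def2-SVP to M06-2X/6-31G(d)//B3LYP-D3(BJ)/def2-SVP the barrier, counted from the separated molecules, rises by 2.2 kcal/mol; both barriers are in electronic energy in the gas phase. The third one reads across in the same way: from B3LYP-D3(BJ)/def2-SVP to ωB97X-D/def2-TZVP//B3LYP-D3(BJ)/def2-SVP the barrier, counted from the separated molecules, rises by 6.7 kcal/mol; both barriers are in electronic energy in the gas phase.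

Where does the step lead? The step carries a -34.8 kcal/mol reaction energy at ωB97M-V/def2-TZVP//B3LYP-D3(BJ)/def2-SVP in the gas phase, in electronic energy, between the separate, relaxed molecules of the two sides. The blind forecast of -26.0 kcal/mol for the reaction energy in electronic energy between the separate, relaxed molecules of the two sides at ωB97M-V/def2-TZVP//B3LYP-D3(BJ)/def2-SVP in the gas phase came out 8.8 kcal/mol too high. The path shows a -32.2 kcal/mol reaction energy at B3LYP-D3(BJ)/def2-SVP in the gas phase, in electronic energy, between the minima at the two ends of the path. The same path also has a -33.1 kcal/mol reaction energy at ωB97M-V/def2-TZVP//B3LYP-D3(BJ)/def2-SVP in the gas phase, in electronic energy, between the minima at the two ends of the path.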